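In `C/C(C1OCCO1)=[C:3]1/[CH2:6][C:8](=O)[O:2]1>>CC(C1OCCO1)=[C:3]=[O:2].O=[C:8]=[CH2:6]`, the bonds to be broken are C6-C3 and C8-O2, and no bond has to be made between atoms that start apart. Both belong to the four-membered ring of the reactant, made up of O2, C3, C6 and C8, and they share no atom. C3 carries the exocyclic double bond to a carbon that bears a methyl group and a five-membered ring with two oxygen atoms, while C8 carries the carbonyl oxygen. In the products, C6-C8 rises to a double bond in the fragment with the methylene end, and O2-C3 rises to a double bond in the fragment with the substituted carbon. As drawn, from left to right, this step is a [2+2] cycloreversion of a 4-alkylidene beta-lactone to two ketenes.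

How high is the saddle point between the ring and the two fragments, and how far does that number differ from level to level? What does the reaction energy read at each of those levels? The saddle point and the minima on both sides were optimised at B3LYP-D3(BJ)/def2-SVP, and every other level here is a single point on those structures. Here the level is B3LYP-D3(BJ)/def2-SVP in the gas phase, energies are told in electronic energy and a barrier is measured from the reactant at its lowest located minimum, save where something else is named. At the geometry's own level, the calculation finds a barrier that comes to 47.2 kcal/mol in electronic energy above the reactant at its lowest located minimum at B3LYP-D3(BJ)/def2-SVP in the gas phase. The first single point on these structures yields a barrier that comes to 48.1 kcal/mol in electronic energy above the reactant at its lowest located minimum at B3LYP/def2-SVP//B3LYP-D3(BJ)/def2-SVP in the gas phase. A second carries a barrier that comes to 47.8 kcal/mol in electronic energy above the reactant at its lowest located minimum at PBE0-D3(BJ)/def2-TZVP//B3LYP-D3(BJ)/def2-SVP in the gas phase. A third shows a barrier that comes to 48.2 kcal/mol in electronic energy above the reactant at its lowest located minimum at ωB97X-D/6-311+G(d,p)//B3LYP-D3(BJ)/def2-SVP in the gas phase. The fourth has a barrier that comes to 49.2 kcal/mol in electronic energy above the reactant at its lowest located minimum at ωB97X-D/def2-TZVP//B3LYP-D3(BJ)/def2-SVP in the gas phase.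

Now the far end of the step, with the two products as separate molecules. The geometry's own level comes with a reaction energy that comes to 30.1 kcal/mol in electronic energy between the separate, relaxed molecules of the two sides at B3LYP-D3(BJ)/def2-SVP in the gas phase. In the same order of single points, the series opens with a reaction energy that comes to 25.8 kcal/mol in electronic energy between the separate, relaxed molecules of the two sides at B3LYP/def2-SVP//B3LYP-D3(BJ)/def2-SVP in the gas phase. Next stands a reaction energy that comes to 32.9 kcal/mol in electronic energy between the separate, relaxed molecules of the two sides at PBE0-D3(BJ)/def2-TZVP//B3LYP-D3(BJ)/def2-SVP in the gas phase. Then comes a reaction energy that comes to 29.5 kcal/mol in electronic energy between the separate, relaxed molecules of the two sides at ωB97X-D/6-311+G(d,p)//B3LYP-D3(BJ)/def2-SVP in the gas phase. The series closes with a reaction energy that comes to 29.3 kcal/mol in electronic energy between the separate, relaxed molecules of the two sides at ωB97X-D/def2-TZVP//B3LYP-D3(BJ)/def2-SVP in the gas phase.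

How far does each barrier lie from the value at the geometry's own level? The dispersion term has a shift of its own. At B3LYP-D3(BJ)/def2-SVP, in electronic energy, the D3(BJ) dispersion term moves the barrier, counted from the reactant at its lowest located minimum, by 0.9 kcal/mol: the two values count as about the same. The next shift belongs to the single point with a new functional and a new basis set. Set against B3LYP-D3(BJ)/def2-SVP, PBE0-D3(BJ)/def2-TZVP//B3LYP-D3(BJ)/def2-SVP moves the barrier, counted from the reactant at its lowest located minimum, by 0.6 kcal/mol: the two values count as about the same; both barriers are in electronic energy in the gas phase. The two remaining levels share one functional and differ in basis set. Set against B3LYP-D3(BJ)/def2-SVP, ωB97X-D/6-311+G(d,p)//B3LYP-D3(BJ)/def2-SVP moves the barrier, counted from the reactant at its lowest located minimum, by 1.0 kcal/mol: the two values count as about the same; both barriers are in electronic energy in the gas phase. The last shift belongs to the remaining basis set. Set against B3LYP-D3(BJ)/def2-SVP, ωB97X-D/def2-TZVP//B3LYP-D3(BJ)/def2-SVP raises the barrier, counted from the reactant at its lowest located minimum, by 2.0 kcal/mol; both barriers are in electronic energy in the gas phase.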